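Question: for the fragmentation `C[C@@H]1C[C@@H:8]1[O:4][CH2:5][CH3:6]>>[CH2:6]=[CH2:5].[H][H].C[C@@H]1C[C:8]1=[O:4]`, how high is the barrier, and how does the number differ from one level of theory to another on the same set of optimised structures?

Answer. Start with the reactant `C[C@@H]1C[C@@H:8]1[O:4][CH2:5][CH3:6]` as drawn. C8 is a carbon of a three-membered ring; it carries H8 and the ether oxygen O4, and one of its ring neighbours carries a methyl group. O4 is joined on its other side to an ethyl group, the methylene C5 and then the methyl carbon C6, which holds H6. The products are ethene `[CH2:6]=[CH2:5]`, dihydrogen `[H][H]` and the ketone `C[C@@H]1C[C:8]1=[O:4]`. Reading from one side to the other, three bonds break and one forms. C6-H6 breaks, C5-O4 breaks, C8-H8 breaks, and H6-H8 forms. C6-C5 rises to a double bond, and O4-C8 rises to a double bond. The atoms H8, C8, O4, C5, C6 and H6 follow one another in a chain in the reactant, and at the saddle point the reacting atoms form a ring of six atoms. The three-membered carbon ring and its methyl group are kept throughout.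

Two things are open. What does it cost to reach this saddle point, and what does each other level give for the same climb? As a convention, what follows is electronic energy at B3LYP-D3(BJ)/def2-SVP in the gas phase wherever nothing else is named, with each barrier counted from the minimum at the reactant end of the path. The saddle point and the minima on both sides were optimised at that level, and every other level is a single point on those structures. The calculation finds an 83.0 kcal/mol barrier in electronic energy above the minimum at the reactant end of the path at B3LYP-D3(BJ)/def2-SVP in the gas phase. For the whole step it gives a 53.4 kcal/mol reaction energy in electronic energy between the minima at the two ends of the path at B3LYP-D3(BJ)/def2-SVP in the gas phase.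

Now the dispersion term is left out, with the basis set kept. That yields an 83.7 kcal/mol barrier in electronic energy above the minimum at the reactant end of the path at B3LYP/def2-SVP//B3LYP-D3(BJ)/def2-SVP in the gas phase. On the part of that term, at B3LYP-D3(BJ)/def2-SVP, in electronic energy, the D3(BJ) dispersion term moves the barrier, counted from the minimum at the reactant end of the path, by 0.8 kcal/mol, which counts as about the same.

Next come the two levels with the other basis set. One of them has a 92.3 kcal/mol barrier in electronic energy above the minimum at the reactant end of the path at M06-2X/def2-TZVP//B3LYP-D3(BJ)/def2-SVP in the gas phase, beside a 54.5 kcal/mol reaction energy in electronic energy between the minima at the two ends of the path at M06-2X/def2-TZVP//B3LYP-D3(BJ)/def2-SVP in the gas phase. Against the level of the geometry, in electronic energy in the gas phase, the change from B3LYP-D3(BJ)/def2-SVP to M06-2X/def2-TZVP//B3LYP-D3(BJ)/def2-SVP raises the barrier, counted from the minimum at the reactant end of the path, by 9.3 kcal/mol. The remaining level has a 90.1 kcal/mol barrier in electronic energy above the minimum at the reactant end of the path at ωB97M-V/def2-TZVP//B3LYP-D3(BJ)/def2-SVP in the gas phase, beside a 52.5 kcal/mol reaction energy in electronic energy between the minima at the two ends of the path at ωB97M-V/def2-TZVP//B3LYP-D3(BJ)/def2-SVP in the gas phase. In electronic energy in the gas phase, the change from B3LYP-D3(BJ)/def2-SVP to ωB97M-V/def2-TZVP//B3LYP-D3(BJ)/def2-SVP raises the barrier, counted from the minimum at the reactant end of the path, by 7.1 kcal/mol.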